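`C[CH2:9][OH:1].C/[N:5]=[CH:6]/c1ccncc1`

Study notes, structures first. In the alcohol, C9 carries a methyl group, the hydroxyl oxygen O1 and H9, and O1 carries H1. In the imine, C6 carries a pyridine ring and N5 carries a methyl group, with a double bond joining C6 and N5. The reaction as drawn: `C[CH2:9][OH:1].C/[N:5]=[CH:6]/c1ccncc1>>C[CH:9]=[O:1].C[NH:5][CH2:6]c1ccncc1`.

As drawn, from left to right, this step is an uncatalysed transfer of two hydrogens from an alcohol to an imine.

Reading the two sides against each other, H9 moves from C9 to C6 and H1 moves from O1 to N5. So H9-C6 and H1-N5 form, while H9-C9 and O1-H1 break. C6-N5 drops to a single bond and C9-O1 rises to a double bond.

The forecaster reasoned that the transfer should be demanding without a metal or an acid. It expected the move of H1 onto the basic N5 to be the easier motion. The forecaster reasoned that a partial shift of H1 would build alkoxide character on O1 and make H9 easier to release. That would put the change in O1-H1 before the change in H9-C9. The forecaster pictured two recognisable stages on the path, with H9-C9 breaking as the main event at the saddle point. The forecaster expected the transition state to be central, since it judged the two carbon-hydrogen bonds being exchanged to be of similar strength.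

Now the calculation. Conventions for these notes: energies are given in electronic energy at B3LYP-D3(BJ)/def2-SVP in the gas phase and a barrier is counted from the complex of the two partners, unless something else is named. Also, the bond orders are of Wiberg's kind, in the IAO basis and the charges are IAO charges.

The atoms to watch along the path are H1 and H9. 3% into the stretch of the path in which the bonds change, the electronic energy at B3LYP-D3(BJ)/def2-SVP in the gas phase stands at 15.5 kcal/mol above the complex of the two partners; H9-C6 is 1.89 Å long (bond order 0.06), H1-N5 is 1.60 Å long (0.16), H9-C9 is 1.11 Å long (0.88), O1-H1 is 0.99 Å long (0.72).

Where does the transition state lie? The transition state is reached at 44% of the stretch of the path in which the bonds change. The blind forecast that the transition state would be central holds: early or late is judged here by the bond orders: on average the four forming and breaking bonds have come 52% of their way at the transition state (early under 40%, late over 60%), which makes it central; the place on the way, in per cent of the stretch, is a second measure.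

The climb comes out as a barrier of 37.9 kcal/mol at ωB97M-V/def2-TZVP//B3LYP-D3(BJ)/def2-SVP in the gas phase, in electronic energy, above the complex of the two partners. The path's own profile carries a barrier of 32.8 kcal/mol at B3LYP-D3(BJ)/def2-SVP in the gas phase, in electronic energy, above the complex of the two partners. The blind forecast of 36.0 kcal/mol for the barrier in electronic energy above the complex of the two partners at B3LYP-D3(BJ)/def2-SVP in the gas phase lies 3.2 kcal/mol over the calculated value.

Do the bonds change together or one after the other? The blind forecast that the path would run in two stages does not hold: along the path the bonds change in one stage. Now for the pair O1-H1 and H9-C9: the forecast that O1-H1 would change before H9-C9 along the path has the numbers leaning in its favour: they put O1-H1 ahead, though not by enough on every measure for a firm call.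

Again H9 and H1 are the atoms to watch. 51% into the stretch of the path in which the bonds change, the electronic energy at B3LYP-D3(BJ)/def2-SVP in the gas phase stands at 31.7 kcal/mol above the complex of the two partners; H9-C6 is 1.43 Å long (bond order 0.45), H1-N5 is 1.07 Å long (0.70), H9-C9 is 1.38 Å long (0.44), O1-H1 is 1.49 Å long (0.19).

From the point at 51% of that stretch the energy has 31.9 kcal/mol yet to fall to the minimum at the product end of the path. The full step carries a -0.2 kcal/mol reaction energy at B3LYP-D3(BJ)/def2-SVP in the gas phase, in electronic energy, between the minima at the two ends of the path.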